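`CC[C:7](=[O:6])[SiH3:2]`

The reacting carbon, C7, carries an ethyl group, a doubly bonded oxygen, O6, and a silicon atom, Si2, whose other three bonds go to hydrogens: `CC[C:7](=[O:6])[SiH3:2]>>CC[C:7][O:6][SiH3:2]`.

As drawn, from left to right, this step is a 1,2-shift of silicon from carbon to oxygen in an acylsilane.

What surrounds each reacting atom in the reactant? C7 has three neighbours: the methylene carbon of the ethyl group, O6 and Si2. O6 is bonded to C7 alone. Si2 has four neighbours: C7 and its three hydrogens. The molecule as drawn is neutral, holds no ring and bears no formal charge on any atom.

Which atoms take part in the change, and which are carried along? The three reacting atoms are C7, O6 and Si2, and they form a connected chain through C7 in the reactant. The ethyl group stays on C7 throughout, and the three hydrogens stay on Si2. None of the bonds within these groups appears among the bonds that change.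

Which bonds change? Si2-O6 forms, with silicon bonding to the oxygen that stands next to its old carbon. Si2-C7 breaks. C7-O6 drops to a single bond. One bond forms and one breaks, so the step joins one molecule to one isomeric molecule.

What is new in the product? O6 now bears two single bonds, to C7 and to Si2. C7 bears the ethyl group and O6 and is drawn with these two bonds alone, with no formal charge.

Counted from the reactant at its lowest located minimum: electronic energies, gas phase, geometries from B3LYP-D3(BJ)/def2-SVP throughout. 0.0 kcal/mol: by so much this step's barrier moves from M06-2X/def2-TZVP, 29.7 kcal/mol, to ωB97M-V/def2-TZVP, 29.7 kcal/mol. Its class, 77 steps computed alike, has a median of -0.2 kcal/mol for that change, with eight of ten from -0.4 kcal/mol to 0.0 kcal/mol: this step lies at the upper edge of that span. Between M06-2X/def2-TZVP and ωB97M-V/def2-TZVP the class's median move is small, -0.2 kcal/mol: on a next step of this class computed alike it is the allowance that counts: 0.2 kcal/mol around the barrier at M06-2X/def2-TZVP with the median added, as in eight of ten or more of these steps. This step's own sum, 29.5 kcal/mol, misses its barrier at ωB97M-V/def2-TZVP by 0.2 kcal/mol: within the allowance; with nothing added the two barriers lie 0.0 kcal/mol apart; this step is one of the 77 steps counted.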